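The step as drawn is `Fc1ccc(/[CH:9]=[CH:6]/[CH:7]=[CH2:4])cc1.C[C:1]#[C:3]C#N>>C[C:1]1=[C:3](C#N)[C@H:9](c2ccc(F)cc2)[CH:6]=[CH:7][CH2:4]1`. C9 bears a fluorophenyl ring, and C4 is a methylene end. C3 bears the cyano group, and C1 bears a methyl group. C4-C1 and C9-C3 are the two new bonds, and C7-C6 gains double-bond character, while C4-C7 and C6-C9 drop from double to single bonds and C1-C3 drops from a triple to a double bond. The step drawn here, read from left to right, is a Diels-Alder reaction with an alkyne as the dienophile. At the transition state the reacting atoms form a ring of six atoms.

How high is the barrier of this step? A careful reader asks what that question leaves open. Which kind of energy is meant, and where does the count start? Here the level is ωB97M-V/def2-TZVP//B3LYP-D3(BJ)/def2-SVP in the gas phase, energies are told in electronic energy and a barrier is measured from the separated molecules, save where something else is named. On that footing the calculation gives a 22.4 kcal/mol barrier at ωB97M-V/def2-TZVP//B3LYP-D3(BJ)/def2-SVP in the gas phase, in electronic energy, above the separated molecules.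

Is that bare figure the whole answer? What happens once the molecules vibrate? With zero-point energy included, the saddle point stands at a 23.8 kcal/mol barrier at ωB97M-V/def2-TZVP//B3LYP-D3(BJ)/def2-SVP in the gas phase, in electronic energy with zero-point energy, above the separated molecules. The enthalpy of activation is the enthalpy of the transition state minus that of the reactants, the heat taken up at constant pressure on reaching the saddle point. For this step the computed value is a 23.1 kcal/mol barrier at ωB97M-V/def2-TZVP//B3LYP-D3(BJ)/def2-SVP in the gas phase, in enthalpy, above the separated molecules. What does free energy say? The harmonic treatment brings a 35.9 kcal/mol barrier at ωB97M-V/def2-TZVP//B3LYP-D3(BJ)/def2-SVP in the gas phase, in free energy (harmonic, 1 atm), above the separated molecules. And how much hangs on the handling of the low modes? With these treated after Grimme, the calculation has a 36.7 kcal/mol barrier at ωB97M-V/def2-TZVP//B3LYP-D3(BJ)/def2-SVP in the gas phase, in free energy (low modes after Grimme, 1 atm), above the separated molecules. The standard state is still open, and the same treatment at the other standard state yields a 34.8 kcal/mol barrier at ωB97M-V/def2-TZVP//B3LYP-D3(BJ)/def2-SVP in the gas phase, in free energy (low modes after Grimme, 1 M), above the separated molecules.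

So far every count has started from the separated molecules. Two partners also offer a second zero, the complex that they form. How far apart do these two zeros lie? Counted from the complex of the two partners the barrier in electronic energy at B3LYP-D3(BJ)/def2-SVP in the gas phase is 1.5 kcal/mol higher than counted from the separated molecules. The depth of the complex is no sharp number here: in a double-zeta basis close partners borrow each other's basis functions, and that lowers both the complex and the transition state by a few kcal/mol against the separated molecules. On the second zero the calculation places a 22.6 kcal/mol barrier at ωB97M-V/def2-TZVP//B3LYP-D3(BJ)/def2-SVP in the gas phase, in electronic energy, above the complex of the two partners. The same zero in free energy brings a 26.1 kcal/mol barrier at ωB97M-V/def2-TZVP//B3LYP-D3(BJ)/def2-SVP in the gas phase, in free energy (low modes after Grimme, 1 M), above the complex of the two partners.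

Where does the step lead? The path has a reaction energy of -60.8 kcal/mol at ωB97M-V/def2-TZVP//B3LYP-D3(BJ)/def2-SVP in the gas phase, in electronic energy, between the minima at the two ends of the path. The path also has a reaction energy of -56.0 kcal/mol at B3LYP-D3(BJ)/def2-SVP in the gas phase, in electronic energy, between the minima at the two ends of the path.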